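`CC(=O)[N-:9]/[N+:1](C)=[N:6]/C.CO/[CH:2]=[CH:3]/C`

The ring in which the bonds change has five atoms: N9, N1 and N6 from the one molecule, C2 and C3 from the other. The reaction as drawn carries these labels: `CC(=O)[N-:9]/[N+:1](C)=[N:6]/C.CO/[CH:2]=[CH:3]/C>>CO[C@H:2]1[N:9](C(C)=O)[N:1](C)[N:6](C)[C@@H:3]1C`.

Along the chain, N9 bears the acetyl group and a negative formal charge, N1 bears a methyl group and a positive formal charge, and N6 bears a methyl group. On the alkene, C2 bears the methoxy group and C3 a methyl group. As drawn, from left to right, this step is a 1,3-dipolar cycloaddition of an azimine to an alkene.

Which bonds change as drawn? Two bonds form, N6-C3 and N9-C2, and they close the ring at both ends of the chain. C3-C2 drops to a single bond. N6-N1 drops to a single bond. Both formal charges are gone in the drawn product. The transition state is endo, with methyl as the reference group.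

Three questions stay open. How high is the saddle point? From which starting point is that height counted? How far does the number move when the level of theory changes?

A height needs a convention: unless something else is named, an energy here is an electronic energy at ωB97M-V/def2-TZVP on geometries from B3LYP-D3(BJ)/def2-SVP in the gas phase, and a barrier is counted from the separated molecules. This saddle point has a barrier in electronic energy above the separated molecules at ωB97M-V/def2-TZVP//B3LYP-D3(BJ)/def2-SVP in the gas phase that comes to 14.2 kcal/mol.

The second question concerns the zero. The two partners also form a complex, the minimum at the reactant end of the path, and that minimum is a starting point of its own. The same saddle point has a barrier in electronic energy above the complex of the two partners at ωB97M-V/def2-TZVP//B3LYP-D3(BJ)/def2-SVP in the gas phase that comes to 20.1 kcal/mol. How far apart do the two zeros lie? Counted from the complex of the two partners the barrier in electronic energy at B3LYP-D3(BJ)/def2-SVP in the gas phase is 9.9 kcal/mol higher than counted from the separated molecules. One caution: in a basis of this size each partner borrows the other's basis functions once the two are close, which lowers the complex and the transition state by a few kcal/mol against the separated molecules (basis-set superposition).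

The third question keeps the structures as they are and changes only the method that evaluates their energies. On the geometries optimised at B3LYP-D3(BJ)/def2-SVP, the saddle point's and those of the minima on both sides, the barrier in electronic energy above the separated molecules in the gas phase comes to 5.5 kcal/mol at B3LYP-D3(BJ)/def2-SVP, 11.0 kcal/mol at PBE0-D3(BJ)/def2-TZVP, 12.1 kcal/mol at ωB97X-D/6-311+G(d,p), 8.7 kcal/mol at ωB97X-D/def2-SVP and 14.2 kcal/mol at ωB97M-V/def2-TZVP. Each shift now takes the level of the geometries as its reference. In electronic energy in the gas phase, the change from B3LYP-D3(BJ)/def2-SVP to ωB97X-D/def2-SVP//B3LYP-D3(BJ)/def2-SVP raises the barrier, counted from the separated molecules, by 3.1 kcal/mol. In electronic energy in the gas phase, the change from B3LYP-D3(BJ)/def2-SVP to PBE0-D3(BJ)/def2-TZVP//B3LYP-D3(BJ)/def2-SVP raises the barrier, counted from the separated molecules, by 5.4 kcal/mol. In electronic energy in the gas phase, the change from B3LYP-D3(BJ)/def2-SVP to ωB97X-D/6-311+G(d,p)//B3LYP-D3(BJ)/def2-SVP raises the barrier, counted from the separated molecules, by 6.5 kcal/mol.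

Where does the step lead? It leads to the saturated five-membered ring `CO[C@@H]1[C@@H](C)N(C)N(C)N1C(C)=O`. The step has a reaction energy in electronic energy between the minima at the two ends of the path at ωB97M-V/def2-TZVP//B3LYP-D3(BJ)/def2-SVP in the gas phase that comes to -33.4 kcal/mol. The calculation gives a reaction energy in electronic energy between the minima at the two ends of the path at B3LYP-D3(BJ)/def2-SVP in the gas phase that comes to -28.0 kcal/mol.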